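`O[C@H]1C[N:9]2C[C@@H:2]12`

Student: When a paper quotes a barrier for a proton shift like this one, how far does the number move if the level of theory is changed?

Tutor: Begin with the ring in which the bonds change. At the saddle point the reacting atoms C2, H2 and N9 form a ring of three atoms. To see where that ring comes from, read the reactant `O[C@H]1C[N:9]2C[C@@H:2]12`. C2 is a ring-fusion carbon: it is bonded to N9, it carries H2, and it sits next to the carbon that bears the hydroxyl group. N9 is bonded only to carbon atoms and carries no hydrogen. In the product `O[C@H]1C[NH+:9]2C[C-:2]12` the hydrogen has changed its place. C2-H2 breaks and N9-H2 forms, while the carbon skeleton stays as drawn. N9 now carries the hydrogen and a formal positive charge, and C2 is left with a formal negative charge. The whole step is `O[C@H]1C[N:9]2C[C@@H:2]12>>O[C@H]1C[NH+:9]2C[C-:2]12`. H2 travels between two atoms that are themselves bonded to each other, and this gives the three-atom ring at the saddle point.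

The saddle point and the minima on both sides of it were optimised at B3LYP-D3(BJ)/def2-SVP; the other levels are single points on those geometries. That leaves several questions. How high is the barrier at each level? What does the product cost against the reactant? How much of the barrier belongs to the dispersion term, and how far does the number move with the other functional and basis set?

One convention comes before any energy: energies are given in electronic energy at B3LYP-D3(BJ)/def2-SVP in the gas phase, unless something else is named, and a barrier is counted from the minimum at the reactant end of the path.

For the barriers the calculation gives this result: with the saddle point and the minima on both sides kept as optimised at B3LYP-D3(BJ)/def2-SVP, the barrier in electronic energy above the minimum at the reactant end of the path in the gas phase comes to 62.8 kcal/mol at B3LYP/def2-SVP, 61.7 kcal/mol at ωB97M-V/def2-TZVP and 62.5 kcal/mol at B3LYP-D3(BJ)/def2-SVP.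

Now the two ends of the path. The geometry's own level gives a reaction energy of 46.0 kcal/mol in electronic energy between the minima at the two ends of the path at B3LYP-D3(BJ)/def2-SVP in the gas phase. With the dispersion term left out, the calculation gives a reaction energy of 46.4 kcal/mol in electronic energy between the minima at the two ends of the path at B3LYP/def2-SVP//B3LYP-D3(BJ)/def2-SVP in the gas phase. The third level gives a reaction energy of 45.1 kcal/mol in electronic energy between the minima at the two ends of the path at ωB97M-V/def2-TZVP//B3LYP-D3(BJ)/def2-SVP in the gas phase.

Then the shifts of the barrier. As for the dispersion term, at B3LYP-D3(BJ)/def2-SVP, in electronic energy, the D3(BJ) dispersion term moves the barrier, counted from the minimum at the reactant end of the path, by 0.3 kcal/mol, which counts as about the same. As for the other functional and basis set, going from B3LYP-D3(BJ)/def2-SVP to ωB97M-V/def2-TZVP//B3LYP-D3(BJ)/def2-SVP, in electronic energy in the gas phase, moves the barrier, counted from the minimum at the reactant end of the path, by 0.8 kcal/mol, which counts as about the same.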